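`N#CC[C:9]1=[CH:4][CH:6]=[CH:3]C[CH2:7]1`

A cyanomethyl group sits on C9 in `N#CC[C:9]1=[CH:4][CH:6]=[CH:3]C[CH2:7]1>>N#CC[C:9]1=[CH:7]C[CH2:3][CH:6]=[CH:4]1`, and C9 is the ring carbon bonded to C7, the carbon that carries H7. As drawn, from left to right, this step is a [1,5]-sigmatropic hydrogen shift.

The reactant is a six-membered carbocycle with a single substituent, the cyanomethyl group, whose methylene end is bonded to C9. The cyano group stands on that methylene carbon, outside the ring, and its bonds take no part in the change. C9-C4 and C6-C3 are the double bonds of the reactant and C4-C6 is the single bond between them, so C9, C4, C6 and C3 form a conjugated diene. C9 carries no hydrogen, while C4, C6 and C3 each carry one. C7 is a methylene carbon bearing H7 and one further hydrogen, and an unlabelled methylene carbon links C7 to C3. Neither C7 nor C3 bears a substituent other than hydrogen: C7 stands directly on the substituted carbon C9, and C3 lies at the other end of the diene. The chain C7, C9, C4, C6, C3 connects the carbon that loses H7 to the carbon that receives it. Reading from left to right, the H7-C7 bond breaks and the H7-C3 bond forms. C7-C9 rises to a double bond, C9-C4 drops to a single bond, C4-C6 rises to a double bond, and C6-C3 drops to a single bond. Every carbon-carbon connection of the reactant stands in the product. New in the product is the diene over C7, C9, C4 and C6: C7 now bears one hydrogen, C3 is a methylene carbon bearing the former H7, and C9, with its cyanomethyl group, is an inner carbon of the diene.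

Barriers from the reactant at its lowest located minimum, in electronic energy, in the gas phase, on geometries optimised at B3LYP-D3(BJ)/def2-SVP. The barrier of this step: 45.4 kcal/mol at B3LYP/def2-SVP; 44.7 kcal/mol at B3LYP-D3(BJ)/def2-SVP; the move, -0.7 kcal/mol. Of its class 502 steps are computed alike: for them that move has a median of -1.2 kcal/mol, and eight of ten lie between -2.9 kcal/mol and +0.6 kcal/mol: this step lies inside that span. The barrier at B3LYP/def2-SVP with the class's median added came within 1.8 kcal/mol of the barrier at B3LYP-D3(BJ)/def2-SVP in eight of ten or more of these steps: allow for as much on a next step of the class. For this step the sum is 44.2 kcal/mol and the barrier at B3LYP-D3(BJ)/def2-SVP 44.7 kcal/mol: 0.5 kcal/mol apart, within the allowance.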